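Question: for the cycloaddition of `C=C/C=C/F` with `O=C1C=CC(=O)C(Cl)=C1`, how high is the barrier, and by how much does the number differ from one level of theory to another?

Start with the structures as drawn, `F/[CH:8]=[CH:4]/[CH:5]=[CH2:3].O=C1C=CC(=O)[CH:2]=[C:9]1Cl>>O=C1C=CC(=O)[C@H:2]2[C@@H:8](F)[CH:4]=[CH:5][CH2:3][C@@:9]12Cl`. The diene is a chain of four carbon atoms, C8, C4, C5 and C3. Its end C8 bears the fluorine atom, while the other end, C3, is a plain methylene group. In the quinone the reacting double bond is C9-C2. C9 bears the chlorine atom, C2 bears a hydrogen atom, and each of the two is joined to one carbonyl carbon of the ring. The other double bond of the quinone ring carries hydrogen atoms only and appears unchanged in the product.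

Two bonds form: C3-C9 is a new bond from the methylene end to the chlorine-bearing carbon, and C8-C2 is a new bond from the fluorine-bearing end to the carbon with hydrogen. C3-C5 drops to a single bond, C4-C8 drops to a single bond and C9-C2 drops to a single bond, while C5-C4 rises to a double bond. The product `O=C1C=CC(=O)[C@]2(Cl)CC=C[C@H](F)[C@H]12` therefore holds a new cyclohexene ring fused to the ring of the quinone, with chlorine at one fusion carbon and fluorine on the carbon beside the other one. At the saddle point the reacting atoms form a ring of six atoms, and its shape is endo.

What does this passage cost, and what energy does the reaction set free? For the convention of the energies, the level is B3LYP-D3(BJ)/def2-SVP in the gas phase and the energies are given in electronic energy, unless something else is named; a barrier is counted from the separated molecules. On the structures optimised there, the calculation finds a barrier of 8.8 kcal/mol in electronic energy above the separated molecules at B3LYP-D3(BJ)/def2-SVP in the gas phase. Between the two sides it has a -44.2 kcal/mol reaction energy in electronic energy between the separate, relaxed molecules of the two sides at B3LYP-D3(BJ)/def2-SVP in the gas phase.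

What do the other levels give as single points on those same optimised structures? Taken by name, the next level yields a barrier of 15.1 kcal/mol in electronic energy above the separated molecules at M06-2X/def2-TZVP//B3LYP-D3(BJ)/def2-SVP in the gas phase. Set against the geometry's own level, going from B3LYP-D3(BJ)/def2-SVP to M06-2X/def2-TZVP//B3LYP-D3(BJ)/def2-SVP, in electronic energy in the gas phase, raises the barrier, counted from the separated molecules, by 6.3 kcal/mol. For the two sides this level has a -41.9 kcal/mol reaction energy in electronic energy between the separate, relaxed molecules of the two sides at M06-2X/def2-TZVP//B3LYP-D3(BJ)/def2-SVP in the gas phase.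

The third level comes out with a barrier of 15.6 kcal/mol in electronic energy above the separated molecules at ωB97X-D/6-311+G(d,p)//B3LYP-D3(BJ)/def2-SVP in the gas phase. It comes with a -46.0 kcal/mol reaction energy in electronic energy between the separate, relaxed molecules of the two sides at ωB97X-D/6-311+G(d,p)//B3LYP-D3(BJ)/def2-SVP in the gas phase. As for its distance from the geometry's own level, going from B3LYP-D3(BJ)/def2-SVP to ωB97X-D/6-311+G(d,p)//B3LYP-D3(BJ)/def2-SVP, in electronic energy in the gas phase, raises the barrier, counted from the separated molecules, by 6.8 kcal/mol.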